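`CC(=O)N(C)[CH2:9][C:1](=O)[CH:2]=[N+:3]=[N-:6]>>CC(=O)N(C)[CH2:9][CH:2]=[C:1]=O.[N:3]#[N:6]`

`O=[C:1]([CH:2]=[N+:3]=[N-:6])[CH2:9]C1OCCO1>>[N:6]#[N:3].O=[C:1]=[CH:2][CH2:9]C1OCCO1`

Each of the two reactions drawn here, read from left to right, is a Wolff rearrangement.

Same core in both: a diazo ketone. The carbonyl carbon C1 is joined to the diazo carbon C2, which carries one hydrogen and the N3-N6 unit, with N3 formally positive and N6 formally negative. C1 also holds its oxygen and the methylene carbon C9. The bond changes are identical in the two reactions: C2-N3 breaks, C9-C1 breaks, and C9-C2 forms. C9 ends up on C2, in the place that N3 held. C1-C2 rises to a double bond, and N3-N6 ends as the triple bond of a nitrogen molecule.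

The one thing changed is the group on C9. In the acetyl(methyl)amino member, that group is a nitrogen bonded to C9 and carrying a methyl group and an acetyl group. In the 1,3-dioxolan-2-yl member, it is a saturated ring attached through the carbon between its two oxygens. That ring has five atoms, three carbons and two oxygens. Either way the group sits directly on an atom that gains one bond and loses another, and its own bonds stay as drawn. Each member gives the nitrogen molecule plus a ketene, with C1 bearing the oxygen and double-bonded to C2, and C2 bearing one hydrogen and C9.

Both members' barriers are counted from the reactant at its lowest located minimum; every barrier below is computed at B3LYP-D3(BJ)/def2-SVP in the gas phase; at 1.0 kcal/mol or less a gap counts as too close to call; no structure is optimised anew for the other kind of energy: geometries and harmonic frequencies are those of B3LYP-D3(BJ)/def2-SVP; 298.15 K and 1 atm, ideal gas, are the conditions of the free energies.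

The barriers in electronic energy are 44.8 kcal/mol for the acetyl(methyl)amino member and 44.4 kcal/mol for the 1,3-dioxolan-2-yl member; the gap, 0.4 kcal/mol, is too close to call.

The acetyl(methyl)amino member comes to a barrier of 41.0 kcal/mol in free energy, the 1,3-dioxolan-2-yl member to one of 38.2 kcal/mol; between the two lies a gap of 2.8 kcal/mol, the 1,3-dioxolan-2-yl member being the lower.

Going from electronic energy to free energy, the barrier of the acetyl(methyl)amino member moves by -3.8 kcal/mol, that of the 1,3-dioxolan-2-yl member by -6.2 kcal/mol; the gap, the 1,3-dioxolan-2-yl member's barrier less the acetyl(methyl)amino member's, goes from -0.4 kcal/mol to -2.8 kcal/mol: a move of 2.4 kcal/mol.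

For the 65 pairs counted in this class, which 69 reactions make up, the median size of a barrier's move is 5.0 kcal/mol, that of a gap's move 1.0 kcal/mol; 1.9 kcal/mol or less is the move of eight gaps in ten; taken over the 24 pairs whose gap is called in electronic energy: the same order in free energy in 16, the other order in 1, too close to call in 7; the class's count takes in this pair too.

For a further pair of this class, the gap in free energy is estimated as the gap in electronic energy, plus or minus 1.9 kcal/mol in eight cases of ten; the barriers themselves move at least twice as far: 5.0 kcal/mol in the median against 1.0 kcal/mol; these numbers are on the change of the kind of energy alone, not on how true the harmonic treatment is.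

The gap of this pair moves by 2.4 kcal/mol, which lies beyond the 1.9 kcal/mol that covers eight cases of ten; too close to call in electronic energy, the pair's order is called in free energy: the 1,3-dioxolan-2-yl member has the lower barrier.

How often such an estimate holds was counted on some computed cases of the class; for further cases it may hold less often.

Outside that comparison, on the same geometries, the more reliable ωB97M-V/def2-TZVP gives electronic barriers of 37.9 kcal/mol for the acetyl(methyl)amino member and 32.4 kcal/mol for the 1,3-dioxolan-2-yl member. By those values the 1,3-dioxolan-2-yl member has the lower barrier.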